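In `CC(=O)N(C)[C:3]1=[CH:5][C@H:9]([B:4](C)C)[CH:7]=[CH:1]1>>CC(=O)N(C)[C:3]1=[CH:1][C@@H:7]([B:4](C)C)[CH:9]=[CH:5]1`, the reactant has a ring of five carbons, and its one saturated ring atom, C9, carries a hydrogen and the boron atom B4, which bears two methyl groups. C9 is bonded to C5 and to C7, each of which carries one hydrogen. C5 is double-bonded to C3, and C3 bears an amide nitrogen that carries a methyl group and an acetyl group. C7 is double-bonded to C1, a ring carbon with one hydrogen that is also bonded to C3. As drawn, from left to right, this step is a [1,5]-sigmatropic shift of a boryl group around a cyclopentadiene ring. The two sides of this step are mirror images of one molecule, which a drawing without stereo marks does not show: the step is degenerate. Boron passes from C9 to its ring neighbour C7: the B4-C9 bond breaks and the B4-C7 bond forms. In the ring, C7-C1 drops to a single bond and C3-C5 drops to a single bond, while C9-C5 rises to a double bond and C1-C3 rises to a double bond. In the product, C7 is the saturated ring atom, bearing B4 and one hydrogen, and C9 bears one hydrogen alone. Geometries from B3LYP-D3(BJ)/def2-SVP; on them electronic energies in the gas phase, barriers from the reactant at its lowest located minimum. +0.7 kcal/mol: by so much this step's barrier moves from B3LYP-D3(BJ)/def2-SVP, 6.3 kcal/mol, to B3LYP-D3(BJ)/def2-TZVP, 7.0 kcal/mol. Computed alike, 92 steps of its class show a median move of +0.8 kcal/mol; eight of ten of those steps lie between +0.3 kcal/mol and +1.5 kcal/mol: this step lies inside that span. Take what B3LYP-D3(BJ)/def2-SVP gives for the barrier of a next step computed alike, add the class's median, and the result estimates the B3LYP-D3(BJ)/def2-TZVP barrier within an allowance of 0.7 kcal/mol: of the steps counted, eight of ten or more bear that out. This step's own two misses: 0.7 kcal/mol with nothing added, 0.1 kcal/mol with the median added (7.1 kcal/mol against 7.0 kcal/mol); the second is within the allowance. This step is not among the 92 steps counted.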